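Which number do people mean when they quote the barrier of this step, and how high is it?

Start with the drawing, before any energy: `COc1cccc[n:6]1.COC[CH2:4][Br:3]>>COC[CH2:4][n+:6]1ccccc1OC.[Br-:3]`. The first molecule, `COc1cccc[n:6]1`, is a six-membered ring with one nitrogen in it. Its nitrogen N6 is the reacting atom, and the ring carbon beside N6 carries a methoxy group. In the second molecule, `COC[CH2:4][Br:3]`, the carbon C4 carries the bromine Br3 on one side and a methylene group on the other, and that methylene group bears a second methoxy group. Comparing the two sides of the arrow, N6-C4 forms and C4-Br3 breaks, so a ring cation and a bromide ion leave the step.

As drawn, from left to right, this step is a Menshutkin-type alkylation of an azine at nitrogen by an alkyl halide.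

What could one say from these structures alone? The forecaster reasoned that the methoxy group beside N6 would obstruct the approach to C4, and it expected that to push the barrier up. The forecaster thought that the unbranched chain at C4 would leave that carbon open to attack. It reasoned that bromide should be a good leaving group. The forecaster argued that polar surroundings would place the ionic products below the neutral reactants, and it expected the group beside the new N6-C4 bond to take back part of that gain.

Now to your question. Keep one thing in mind as we go: the saddle point stays the same throughout, and only the way of counting its height changes. As a convention, barriers are counted from the separated molecules; the geometries were optimised in that medium too; unless something else is named they are given in electronic energy, in a conductor-like polarizable continuum model of acetonitrile, at ωB97M-V/def2-TZVP//B3LYP-D3(BJ)/ma-def2-SVP (with p functions on hydrogen).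

Our starting point is a barrier in electronic energy above the separated molecules at ωB97M-V/def2-TZVP//B3LYP-D3(BJ)/ma-def2-SVP (with p functions on hydrogen) in a conductor-like polarizable continuum model of acetonitrile that comes to 19.3 kcal/mol. The blind forecast of 23.0 kcal/mol for the barrier in electronic energy above the separated molecules at ωB97M-V/def2-TZVP//B3LYP-D3(BJ)/ma-def2-SVP (with p functions on hydrogen) in a conductor-like polarizable continuum model of acetonitrile was 3.7 kcal/mol too high.

Now walk through the kinds of energy, one term at a time, beginning from that bare electronic energy. Zero-point energy is the energy of vibration that a molecule keeps even at absolute zero. With that term included, we have a barrier in electronic energy with zero-point energy above the separated molecules at ωB97M-V/def2-TZVP//B3LYP-D3(BJ)/ma-def2-SVP (with p functions on hydrogen) in a conductor-like polarizable continuum model of acetonitrile that comes to 19.8 kcal/mol. Enthalpy comes next, with a barrier in enthalpy above the separated molecules at ωB97M-V/def2-TZVP//B3LYP-D3(BJ)/ma-def2-SVP (with p functions on hydrogen) in a conductor-like polarizable continuum model of acetonitrile that comes to 20.1 kcal/mol. Free energy enters with a barrier in free energy (harmonic, 1 atm) above the separated molecules at ωB97M-V/def2-TZVP//B3LYP-D3(BJ)/ma-def2-SVP (with p functions on hydrogen) in a conductor-like polarizable continuum model of acetonitrile that comes to 30.7 kcal/mol. The treatment of the low modes then brings a barrier in free energy (low modes after Grimme, 1 atm) above the separated molecules at ωB97M-V/def2-TZVP//B3LYP-D3(BJ)/ma-def2-SVP (with p functions on hydrogen) in a conductor-like polarizable continuum model of acetonitrile that comes to 32.5 kcal/mol. Turning to the other standard state, the harmonic treatment has a barrier in free energy (harmonic, 1 M) above the separated molecules at ωB97M-V/def2-TZVP//B3LYP-D3(BJ)/ma-def2-SVP (with p functions on hydrogen) in a conductor-like polarizable continuum model of acetonitrile that comes to 28.8 kcal/mol. The low-mode treatment there has a barrier in free energy (low modes after Grimme, 1 M) above the separated molecules at ωB97M-V/def2-TZVP//B3LYP-D3(BJ)/ma-def2-SVP (with p functions on hydrogen) in a conductor-like polarizable continuum model of acetonitrile that comes to 30.6 kcal/mol.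

So whenever you meet a barrier, ask what kind of energy it is. Then ask the same of the method: what does each one give for this saddle point? On the geometries optimised at B3LYP-D3(BJ)/ma-def2-SVP (with p functions on hydrogen), the saddle point's and those of the minima on both sides, the barrier in electronic energy above the separated molecules in a conductor-like polarizable continuum model of acetonitrile comes to 14.2 kcal/mol at B3LYP-D3(BJ)/ma-def2-SVP (with p functions on hydrogen), 14.9 kcal/mol at B3LYP-D3(BJ)/def2-TZVP, 18.1 kcal/mol at PBE0-D3(BJ)/def2-TZVP, 19.9 kcal/mol at ωB97X-D/def2-TZVP and 19.3 kcal/mol at ωB97M-V/def2-TZVP.

One last question remains: where does the step lead? The step ends on a -18.2 kcal/mol reaction energy in electronic energy between the minima at the two ends of the path at ωB97M-V/def2-TZVP//B3LYP-D3(BJ)/ma-def2-SVP (with p functions on hydrogen) in a conductor-like polarizable continuum model of acetonitrile. A second value is a -21.8 kcal/mol reaction energy in electronic energy between the minima at the two ends of the path at B3LYP-D3(BJ)/ma-def2-SVP (with p functions on hydrogen) in a conductor-like polarizable continuum model of acetonitrile. A third is a -15.7 kcal/mol reaction energy in electronic energy between the separate, relaxed molecules of the two sides at ωB97M-V/def2-TZVP//B3LYP-D3(BJ)/ma-def2-SVP (with p functions on hydrogen) in a conductor-like polarizable continuum model of acetonitrile. The blind forecast of -10.0 kcal/mol for the reaction energy in electronic energy between the separate, relaxed molecules of the two sides at ωB97M-V/def2-TZVP//B3LYP-D3(BJ)/ma-def2-SVP (with p functions on hydrogen) in a conductor-like polarizable continuum model of acetonitrile was 5.7 kcal/mol too high.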